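The ring of atoms in which the bonds change is spread over two molecules at the start, and the reaction as drawn shows where each atom goes: `CC[C:5]#[N+:7][O-:2].COC(=O)[C:4](Cl)=[CH2:9]>>CC[C:5]1=[N:7][O:2][C@:4](Cl)(C(=O)OC)[CH2:9]1`. At the saddle point the reacting atoms form a ring of five atoms, C5, N7, O2, C4 and C9, and in that transition state the ester carbonyl group is s-cis to the reacting C4-C9 double bond.

What does the one partner bring to this ring? In `CC[C:5]#[N+:7][O-:2]`, C5 carries an ethyl group and is triple-bonded to N7, and N7 is bonded to O2. N7 bears a formal plus charge and O2 a formal minus charge. This chain of three atoms has C5 and O2 as its ends, and those ends are the atoms that take up new bonds.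

What does the other partner bring? In `[CH2:9]=[C:4](Cl)C(=O)OC`, C4 and C9 are joined by a double bond. C9 is a methylene end with two hydrogens. C4 carries a chlorine atom and the methyl ester group. Two atoms come from here and three from the other partner.

Which end meets which? The labels settle it: in the product C5 is joined to C9, and O2 is joined to C4. So two bonds form, C5-C9 and O2-C4, in the same step.

What becomes of the old bonds? C9-C4 drops to a single bond. C5-N7 drops to a double bond. N7-O2 is drawn single on both sides. As drawn, no bond breaks, and the chlorine atom, the ester group and the ethyl group stay on their carbons.

What stands at the end? The product `CC[C:5]1=[N:7][O:2][C@:4](Cl)(C(=O)OC)[CH2:9]1` is a five-membered ring as drawn. The formal charges of the reactant are gone from N7 and O2. C9 is now a ring methylene between C4 and C5, and C4 is a stereocentre bearing chlorine, the ester group, O2 and C9.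

How high is the barrier to this step? Each number in a solvent rests on single points at the gas-phase geometries, in electronic energy at B3LYP-D3(BJ)/def2-SVP, and is set against the gas phase; the barrier is counted from the complex of the two partners; up to 0.5 kcal/mol counts as about the same. The calculation gives a barrier of 14.0 kcal/mol in the gas phase for this step. In acetonitrile the conductor-like model lowers the barrier by 1.3 kcal/mol and SMD lowers it by 1.6 kcal/mol. In toluene the conductor-like model lowers the barrier by 0.8 kcal/mol and SMD lowers it by 0.8 kcal/mol. In the conductor-like model the barrier comes out about the same in acetonitrile and in toluene: 0.5 kcal/mol apart.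

What happens at the reacting atoms on the way to the saddle point? By charge is meant the IAO charge. The labelled atoms are C5, N7 and O2 of the one partner and C4 and C9 of the other, and at them C5-C9 and O2-C4 form, C9-C4 drops to a single bond and C5-N7 drops to a double bond. The labelled atoms bear 0.11 e less charge, whatever its sign, at the transition state than at the reactant end of the path. In every 100 steps computed alike whose labelled atoms bear over 0.10 e less charge, signs aside, at the transition state, acetonitrile in the conductor-like model lowers the barrier in 31, raises it in 33 and leaves it about the same in 36: this step belongs to the 31 with the lower barrier; in SMD acetonitrile lowers this step's barrier.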